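`C[C:3]1=[C:5](c2ccc(Br)cc2)[O:9][C:6](=[O:10])[C:8]1=[O:4]`

In the reactant, a methyl group sits on C3 and a bromophenyl group on C5. C5 also bears the ring oxygen O9, which is bonded to C6. C6 and C8 each carry a carbonyl oxygen, O10 and O4 respectively; they are bonded to each other, and C8 is also bonded to C3. The ring has five members. The step is drawn as `C[C:3]1=[C:5](c2ccc(Br)cc2)[O:9][C:6](=[O:10])[C:8]1=[O:4]>>C[C:3]([C:5](c1ccc(Br)cc1)=[O:9])=[C:8]=[O:4].[C-:6]#[O+:10]`. The step drawn here, read from left to right, is a loss of carbon monoxide from a furan-2,3-dione to an alpha-oxoketene. The bonds O9-C6 and C6-C8 break, and C6 leaves with O10 as carbon monoxide. In the drawn product, O9-C5 rises to a double bond, C8-C3 rises to a double bond and C3-C5 drops to a single bond.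

From the structures one would expect the two breaking sigma bonds to set the cost of the climb. The forecaster reasoned that conjugated, cyclic electron flow should stabilise the transition state. The forecaster also reasoned that trading two sigma bonds for the carbon monoxide triple bond and a ketene should leave the products above the reactant. The gain of a conjugated aryl ketone was thought to temper this cost.

For the numbers, energies are given in electronic energy at ωB97M-V/def2-TZVP//B3LYP-D3(BJ)/def2-SVP in the gas phase, unless something else is named, and a barrier is counted from the reactant at its lowest located minimum. The calculation finds a barrier in electronic energy above the reactant at its lowest located minimum at ωB97M-V/def2-TZVP//B3LYP-D3(BJ)/def2-SVP in the gas phase that comes to 33.0 kcal/mol. On the height of this saddle point, the blind forecast of 35.0 kcal/mol for the barrier in electronic energy above the reactant at its lowest located minimum at ωB97M-V/def2-TZVP//B3LYP-D3(BJ)/def2-SVP in the gas phase was 2.0 kcal/mol too high, which counts as a hit.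

The same saddle point can be quoted in other kinds of energy. Zero-point energy gives a barrier in electronic energy with zero-point energy above the reactant at its lowest located minimum at ωB97M-V/def2-TZVP//B3LYP-D3(BJ)/def2-SVP in the gas phase that comes to 30.1 kcal/mol. Enthalpy gives a barrier in enthalpy above the reactant at its lowest located minimum at ωB97M-V/def2-TZVP//B3LYP-D3(BJ)/def2-SVP in the gas phase that comes to 30.8 kcal/mol. The low modes after Grimme give a barrier in free energy (low modes after Grimme, 1 atm) above the reactant at its lowest located minimum at ωB97M-V/def2-TZVP//B3LYP-D3(BJ)/def2-SVP in the gas phase that comes to 29.3 kcal/mol. The standard state of a free energy names the concentration at which each dissolved species is counted, whereas a gas is counted at a stated pressure. With the same low modes and the other reference, the step has a barrier in free energy (low modes after Grimme, 1 M) above the reactant at its lowest located minimum at ωB97M-V/def2-TZVP//B3LYP-D3(BJ)/def2-SVP in the gas phase that comes to 29.3 kcal/mol.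

The geometries can stay fixed while the level of theory changes. Across the levels, the barrier in electronic energy above the reactant at its lowest located minimum in the gas phase, always with the saddle point and the minima on both sides as optimised at B3LYP-D3(BJ)/def2-SVP, comes to 35.6 kcal/mol at B3LYP-D3(BJ)/def2-SVP, 39.2 kcal/mol at PBE0-D3(BJ)/def2-TZVP, 39.5 kcal/mol at ωB97X-D/def2-SVP, 35.5 kcal/mol at ωB97X-D/def2-TZVP and 33.0 kcal/mol at ωB97M-V/def2-TZVP.

Continuum solvent models come last. Going from the gas phase to the SMD (solvation model based on density) continuum model of toluene at B3LYP-D3(BJ)/def2-SVP, in electronic energy, raises the barrier, counted from the reactant at its lowest located minimum, by 2.8 kcal/mol, while going from the gas phase to the SMD (solvation model based on density) continuum model of acetonitrile at B3LYP-D3(BJ)/def2-SVP, in electronic energy, raises the barrier, counted from the reactant at its lowest located minimum, by 4.4 kcal/mol.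

The step then leads to its products. The path ends with a 17.1 kcal/mol reaction energy in electronic energy between the minima at the two ends of the path at ωB97M-V/def2-TZVP//B3LYP-D3(BJ)/def2-SVP in the gas phase. The blind forecast of 12.0 kcal/mol for the reaction energy in electronic energy between the separate, relaxed molecules of the two sides at ωB97M-V/def2-TZVP//B3LYP-D3(BJ)/def2-SVP in the gas phase was 4.4 kcal/mol too low.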